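`C[Si](C)(C)[N:3]=[N+:2]=[N-:4].COC[C:6]#[CH:8]>>COC[c:6]1[n:4][n:2][n:3]([Si](C)(C)C)[cH:8]1`

`FC(F)(F)c1ccc([N:3]=[N+:2]=[N-:4])cc1.COC[C:6]#[CH:8]>>COC[c:6]1[n:4][n:2][n:3](-c2ccc(C(F)(F)F)cc2)[cH:8]1`

The two reactions shown share their class: either one, taken from left to right as drawn, is a 1,3-dipolar cycloaddition of an azide to an alkyne.

The one change between the two: the group on N3, a trimethylsilyl group in the trimethylsilyl member and a 4-(trifluoromethyl)phenyl group in the 4-(trifluoromethyl)phenyl member. Left-hand side in both: two separate molecules. One is an organic azide with the nitrogen chain N3, N2, N4, a formal plus charge on N2 and a formal minus charge on N4. The other is the alkyne, with its triple bond between C6 and C8; C8 carries a hydrogen and C6 a methoxymethyl group. Right-hand side in both: one neutral molecule, built on a five-membered ring of three nitrogens and two carbons. Two bonds stand here that the left-hand side lacks: N3-C8 forms and N4-C6 forms. They close the ring, which runs N3, N2, N4, C6, C8. Gone from the left-hand side are the triple bond between C6 and C8 and the formal charges on N2 and N4. The changed group sits directly on N3, an atom whose bonds change, on both sides of each reaction. In the trimethylsilyl member silicon is the atom bonded to N3. In the 4-(trifluoromethyl)phenyl member it is a carbon of the benzene ring, and the trifluoromethyl group stands further off, para to N3 on that ring.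

Neither kind of energy has structures of its own: structures and harmonic frequencies are those of B3LYP-D3(BJ)/def2-SVP; either member's reaction energy is a difference between the separate, relaxed molecules of the two sides: right-hand side less left-hand side; neither the level nor the medium changes: each number is a reaction energy at B3LYP-D3(BJ)/def2-SVP in the gas phase; lower means further towards the negative; at 1.0 kcal/mol or less apart, two reaction energies are too close to call; each free energy is that of ideal gases at 1 atm and 298.15 K; where two molecules become one, the free motion of two is traded for vibration in one, and the entropy so lost puts the reaction energy in free energy above the electronic one.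

The trimethylsilyl member's reaction energy in electronic energy amounts to -69.0 kcal/mol, the 4-(trifluoromethyl)phenyl member's to -72.3 kcal/mol, so that the 4-(trifluoromethyl)phenyl member lies 3.3 kcal/mol lower.

In free energy the trimethylsilyl member shows a reaction energy of -52.0 kcal/mol, the 4-(trifluoromethyl)phenyl member one of -54.7 kcal/mol: the 4-(trifluoromethyl)phenyl member is lower in reaction energy by 2.7 kcal/mol.

On paper, the 4-(trifluoromethyl)phenyl member's reaction forwards and the trimethylsilyl member's backwards add up to an exchange, whose energy is the 4-(trifluoromethyl)phenyl member's reaction energy less the trimethylsilyl member's.

The trimethylsilyl member's reaction energy shifts by +17.0 kcal/mol between electronic energy and free energy; the 4-(trifluoromethyl)phenyl member's shifts by +17.6 kcal/mol; the difference reads -3.3 kcal/mol in electronic energy and -2.7 kcal/mol in free energy and so changes by 0.6 kcal/mol.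

For this class the count runs over 420 pairs, which draw on 327 reactions: by size, reaction energies shift by 18.2 kcal/mol in the median and differences change by 0.4 kcal/mol; eight in ten differences change by no more than 0.8 kcal/mol; a lower member can be named in electronic energy in 264 pairs: in free energy the same member is lower in 225, the other in none, and the call is too close in 39; that count includes this pair.

Looking ahead to the next pair of this class, the difference in free energy can be put equal to the one in electronic energy, a rule that is off by 0.8 kcal/mol or less eight times out of ten; in 225 of the 264 ranked pairs the lower member stays the same; one reaction energy alone shifts by 18.2 kcal/mol in the median, at least double the 0.4 kcal/mol of a difference; agreement between the two settings is counted; the accuracy of the harmonic treatment is a separate matter.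

This pair: a change of 0.6 kcal/mol in the difference, within the 0.8 kcal/mol that covers eight pairs in ten; and the 4-(trifluoromethyl)phenyl member keeps the lower reaction energy from electronic energy to free energy.

How often such an estimate holds was counted on some computed cases of the class; for further cases it may hold less often.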